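`COC/[CH:4]=[CH:9]/[CH:5]=[CH2:1].c1coc([CH:3]=[O:7])n1`

The bonds that have to be made are C1-C3 and C4-O7, in `COC/[CH:4]=[CH:9]/[CH:5]=[CH2:1].c1coc([CH:3]=[O:7])n1>>COC[C@H:4]1[CH:9]=[CH:5][CH2:1][C@@H:3](c2ncco2)[O:7]1`. C3-O7 drops to a single bond, as do C1-C5 and C9-C4, while C5-C9 rises to a double bond. C3 carries the oxazole ring and C4 the methoxymethyl group. The atoms C1, C5, C9, C4, O7 and C3 make up the six-membered ring of the product.

As drawn, from left to right, this step is a hetero-Diels-Alder reaction of a diene with a heterodienophile.

The saddle point between the two sides is endo, and its reacting atoms form a ring of six atoms. How high does it stand? And how many different numbers can rightly be called its barrier?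

Any answer needs a convention to start from. Unless something else is named, barriers are counted from the separated molecules and given in electronic energy, in the gas phase, at ωB97M-V/def2-TZVP//B3LYP-D3(BJ)/def2-SVP. For this saddle point the calculation gives a barrier of 17.6 kcal/mol in electronic energy above the separated molecules at ωB97M-V/def2-TZVP//B3LYP-D3(BJ)/def2-SVP in the gas phase.

Does that number stay put when the bare electronic energy gives way to other kinds of energy? Zero-point energy leads to a barrier of 19.8 kcal/mol in electronic energy with zero-point energy above the separated molecules at ωB97M-V/def2-TZVP//B3LYP-D3(BJ)/def2-SVP in the gas phase. Enthalpy comes next, with a barrier of 18.8 kcal/mol in enthalpy above the separated molecules at ωB97M-V/def2-TZVP//B3LYP-D3(BJ)/def2-SVP in the gas phase. Free energy then brings a barrier of 33.8 kcal/mol in free energy (harmonic, 1 atm) above the separated molecules at ωB97M-V/def2-TZVP//B3LYP-D3(BJ)/def2-SVP in the gas phase.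

What happens when the soft vibrations get a treatment of their own? In the treatment of low modes after Grimme, the entropy of each vibration lies between that of a harmonic oscillator and that of a free rotor, the softer vibrations coming closer to the rotor, while zero-point energy and enthalpy stay harmonic. This treatment gives a barrier of 34.4 kcal/mol in free energy (low modes after Grimme, 1 atm) above the separated molecules at ωB97M-V/def2-TZVP//B3LYP-D3(BJ)/def2-SVP in the gas phase.

And the standard state? The harmonic treatment now comes to a barrier of 31.9 kcal/mol in free energy (harmonic, 1 M) above the separated molecules at ωB97M-V/def2-TZVP//B3LYP-D3(BJ)/def2-SVP in the gas phase. The Grimme treatment comes to a barrier of 32.5 kcal/mol in free energy (low modes after Grimme, 1 M) above the separated molecules at ωB97M-V/def2-TZVP//B3LYP-D3(BJ)/def2-SVP in the gas phase.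

How does the number depend on the method, with the geometries kept? Level after level on the same structures (the saddle point and the minima on both sides, from B3LYP-D3(BJ)/def2-SVP), the barrier in electronic energy above the separated molecules in the gas phase reads 12.1 kcal/mol at B3LYP-D3(BJ)/def2-SVP, 13.7 kcal/mol at M06-2X/6-31G(d), 14.4 kcal/mol at PBE0-D3(BJ)/def2-TZVP, 15.0 kcal/mol at ωB97X-D/def2-SVP and 17.6 kcal/mol at ωB97M-V/def2-TZVP.

What does each change do, set against the level of the geometry itself? In electronic energy in the gas phase, the change from B3LYP-D3(BJ)/def2-SVP to M06-2X/6-31G(d)//B3LYP-D3(BJ)/def2-SVP raises the barrier, counted from the separated molecules, by 1.6 kcal/mol. Next, in electronic energy in the gas phase, the change from B3LYP-D3(BJ)/def2-SVP to PBE0-D3(BJ)/def2-TZVP//B3LYP-D3(BJ)/def2-SVP raises the barrier, counted from the separated molecules, by 2.3 kcal/mol. Finally, in electronic energy in the gas phase, the change from B3LYP-D3(BJ)/def2-SVP to ωB97X-D/def2-SVP//B3LYP-D3(BJ)/def2-SVP raises the barrier, counted from the separated molecules, by 2.9 kcal/mol.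

What remains is the surrounding medium, taken as a continuum. At B3LYP-D3(BJ)/def2-SVP, in electronic energy, a conductor-like polarizable continuum model of acetonitrile in place of the gas phase raises the barrier, counted from the separated molecules, by 1.6 kcal/mol. With the second model of that medium, at B3LYP-D3(BJ)/def2-SVP, in electronic energy, the SMD (solvation model based on density) continuum model of acetonitrile in place of the gas phase raises the barrier, counted from the separated molecules, by 1.6 kcal/mol. The other medium comes next: at B3LYP-D3(BJ)/def2-SVP, in electronic energy, a conductor-like polarizable continuum model of toluene in place of the gas phase moves the barrier, counted from the separated molecules, by 0.9 kcal/mol: the two values count as about the same. Its second model gives this result: at B3LYP-D3(BJ)/def2-SVP, in electronic energy, the SMD (solvation model based on density) continuum model of toluene in place of the gas phase raises the barrier, counted from the separated molecules, by 1.4 kcal/mol.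

Where does the step lead, once the saddle point is passed? The step has a reaction energy of -17.4 kcal/mol in electronic energy between the minima at the two ends of the path at B3LYP-D3(BJ)/def2-SVP in the gas phase. It also has a reaction energy of -21.9 kcal/mol in electronic energy between the minima at the two ends of the path at ωB97M-V/def2-TZVP//B3LYP-D3(BJ)/def2-SVP in the gas phase.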